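Take `COC(=O)[c:6]1[n:5][n:8][cH:3][n:7][n:11]1.CS[C:2]#[C:1]C>>COC(=O)[C@@:6]12[N:5]=[N:8][C@@H:3]([N:7]=[N:11]1)[C:2](SC)=[C:1]2C` and ask which bonds have to be made and broken: do C6-C1 and C3-C2 have to form? As drawn, from left to right, this step is a Diels-Alder reaction of an azine with an alkyne. Yes: both bonds are new on the product side, and no bond is gone. On the left stands `COC(=O)[c:6]1[n:5][n:8][cH:3][n:7][n:11]1`, a six-membered ring of four nitrogens and two carbons. Which atoms carry what? C6 bears the methyl ester group, C3 bears a hydrogen, and the ring runs C6, N5, N8, C3, N7, N11. Its partner `C[C:1]#[C:2]SC` is an alkyne, with a methylthio group on C2 and a methyl group on C1. What do you find on the right? There stands `COC(=O)[C@:6]12[N:11]=[N:7][C@H:3]([N:8]=[N:5]1)[C:2](SC)=[C:1]2C`, a bicycle with C6 and C3 as its bridgeheads and three bridges of two atoms each: N5 and N8, N7 and N11, C1 and C2. Each bridge carries a double bond: C1-C2 is triple on the left and double on the right, while N5-N8 and N11-N7 each rise to a double bond. Each of C6-N5, C6-N11, N8-C3 and N7-C3 drops to a single bond. And which end of the alkyne meets which ring carbon? C2, with the methylthio group, is joined to C3, the carbon with the hydrogen, and C1, with the methyl group, is joined to C6, the carbon with the ester group. The geometries come from B3LYP-D3(BJ)/def2-SVP and stay the same at both levels; by reaction energy is meant the difference between the separate, relaxed molecules of the two sides; the comparison is of electronic energies in the gas phase. This step's reaction energy reads -30.7 kcal/mol at B3LYP/def2-SVP and -42.1 kcal/mol at B3LYP-D3(BJ)/def2-SVP: a shift of -11.4 kcal/mol. Within the class, over 182 counted steps, the same change of level shifts the reaction energy by -8.8 kcal/mol in the median, by -11.0 kcal/mol to -6.9 kcal/mol in eight of ten; this step is among those counted and lies under that span. With a further step of this class in hand, the class's rule gives that step's reaction energy at B3LYP-D3(BJ)/def2-SVP as the one at B3LYP/def2-SVP less 8.8 kcal/mol, with a margin of 2.2 kcal/mol, as far as that span reaches from the median; such a margin covers the move from one level to the other and says nothing of the error left at the second. Applied to this step, the rule turns -30.7 kcal/mol into -39.5 kcal/mol (less 8.8 kcal/mol), where B3LYP-D3(BJ)/def2-SVP gives -42.1 kcal/mol; the difference, 2.6 kcal/mol, is outside the margin; the rule aside, 11.4 kcal/mol separates the value at B3LYP/def2-SVP from the value at B3LYP-D3(BJ)/def2-SVP.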